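On seeing `COC(=O)[C:8]1=[CH:6]C[CH:1]=[CH:7]1.c1coc(C[CH:9]=[O:5])n1>>COC(=O)[C:8]1=[CH:7][C@@H:1]2C[C@H:6]1[O:5][C@H:9]2Cc1ncco1`, the forecaster thought of a diene held in a ring and a carbonyl coming to meet it. The step drawn here, read from left to right, is a hetero-Diels-Alder reaction of a diene with a heterodienophile. Partner A is `COC(=O)[C:8]1=[CH:6]C[CH:1]=[CH:7]1`, which bears C1, C6, C7 and C8, and partner B is `[O:5]=[CH:9]Cc1ncco1`, which bears O5 and C9.

Start with what the drawing shows. The ring of partner A has five carbons, with the ester group on C8 and a methylene carbon between C1 and C6. Partner B is an aldehyde, with C9 as its carbonyl carbon and O5 as its oxygen. Two bonds form, C1-C9 and C6-O5. C7-C8 rises to a double bond, and C1-C7, C8-C6 and C9-O5 each drop to a single bond. The new six-membered ring runs through C1, C7, C8, C6, O5 and C9, and the old methylene carbon bridges C1 and C6.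

The forecaster judged an aldehyde carbonyl to be a weak partner for a diene in the absence of a Lewis acid. It reasoned that the ester group on C8 would pull electron density out of the diene. The forecaster expected neither partner to have a frontier orbital raised or lowered enough to suit the other. It concluded that the electronic situation would be unfavourable, and that the loss of translational and rotational freedom as two molecules become one would add to the cost in free energy.

On the bonds, the forecaster reasoned that C1 would be the nucleophilic end of the diene. It expected C9 to be the electrophilic end of the carbonyl. It expected the partially negative O5 to reach the electron-poor C6 at a later stage. The forecaster concluded that C1-C9 would be the shorter contact at the transition state, and that C6-O5 would be much the longer. The forecaster reasoned that with one bond well formed and the other still loose the transition state would sit near the middle of the path.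

Now to the calculation. What follows is free energy (harmonic, 1 atm) at ωB97M-V/def2-TZVP on geometries from B3LYP-D3(BJ)/def2-SVP in the gas phase, with each barrier counted from the separated molecules, wherever nothing else is named. The path runs in one stage. Its transition state is exo, with the reacting atoms in a ring of six atoms, and it has a single imaginary frequency of 554i cm-1.

A synthetic chemist would look next at the frontier orbitals of the two molecules. Partner A has the HOMO of partner A at -6.4 eV at B3LYP-D3(BJ)/def2-SVP and the LUMO of partner A at -1.4 eV at B3LYP-D3(BJ)/def2-SVP. Partner B has the HOMO of partner B at -6.8 eV at B3LYP-D3(BJ)/def2-SVP and the LUMO of partner B at -1.0 eV at B3LYP-D3(BJ)/def2-SVP. The gap from the HOMO of partner A to the LUMO of partner B at B3LYP-D3(BJ)/def2-SVP, 5.4 eV, and the gap from the HOMO of partner B to the LUMO of partner A at B3LYP-D3(BJ)/def2-SVP, 5.4 eV, are about the same.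

Then comes the price of getting both molecules into shape for the new bonds. The electronic distortion energy of partner A at B3LYP-D3(BJ)/def2-SVP in the gas phase, 23.3 kcal/mol, is larger than that of partner B, 17.8 kcal/mol. The 23.3 kcal/mol of electronic energy to distort partner A, the 17.8 kcal/mol of electronic energy to distort partner B and the electronic interaction energy of -25.0 kcal/mol between them add up to the barrier of 16.1 kcal/mol in electronic energy above the separated molecules at B3LYP-D3(BJ)/def2-SVP in the gas phase. Turning to free energy, the calculation arrives at a barrier of 36.4 kcal/mol above the separated molecules, in free energy (harmonic, 1 atm) at ωB97M-V/def2-TZVP//B3LYP-D3(BJ)/def2-SVP in the gas phase. The blind forecast of 31.0 kcal/mol for the barrier in free energy (harmonic, 1 atm) above the separated molecules at ωB97M-V/def2-TZVP//B3LYP-D3(BJ)/def2-SVP in the gas phase was 5.4 kcal/mol too low. For the step as a whole, the computed result is a reaction energy that comes to 4.5 kcal/mol between the separate, relaxed molecules of the two sides, in free energy (harmonic, 1 atm) at ωB97M-V/def2-TZVP//B3LYP-D3(BJ)/def2-SVP in the gas phase.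

Now the geometry of the saddle point, beginning with the two new contacts. The optimised structure has a C1-C9 distance of 1.99 Å at the transition state. The forecast of 2.05 Å for C1-C9 was 0.06 Å too long, which counts as a hit. At the oxygen end the structure has a C6-O5 distance of 2.03 Å. The forecast of 2.45 Å for C6-O5 was 0.42 Å too long. For scale, the path finishes with a C1-C9 distance of 1.57 Å at the product end of the path and a C6-O5 distance of 1.45 Å. The motion across the saddle point can be split between the two contacts. Of the stretching of the two forming bonds in the imaginary mode, C1-C9 makes up 71%.

Next comes how much bonding the transition state holds. Charges are IAO charges and bond orders are Wiberg bond orders in the IAO basis, at B3LYP-D3(BJ)/def2-SVP. The forming bonds show a bond order of 0.51 for C1-C9 at the transition state and a bond order of 0.37 for C6-O5. The ring bonds of partner A show a bond order of 1.42 for C7-C8, a bond order of 1.34 for C1-C7 and a bond order of 1.33 for C8-C6. The old carbonyl shows a bond order of 1.39 for C9-O5.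

Charge is worth a look as well, first between the molecules and then atom by atom. Partner A has given up 0.23 e of charge at the transition state, and partner B has taken up 0.23 e of charge at the transition state. The atom C1 carries -0.15 e on C1 at the reactant end of the path and -0.14 e on C1 at the transition state. The atom C9 carries 0.27 e on C9 at the reactant end of the path and 0.15 e on C9 at the transition state. The atom C6 carries -0.09 e on C6 at the reactant end of the path and 0.03 e on C6 at the transition state. The atom O5 carries -0.38 e on O5 at the reactant end of the path and -0.47 e on O5 at the transition state.

Measured along the path, C1-C9 stands at 53% of its change in bond order, and C6-O5 stands at 40% of its change in bond order. The two forming bonds have made 47% of their change in bond order on average. The blind forecast that the transition state would be central holds: this is a central transition state.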